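`C[SiH:8](C)[CH2:5]/[CH:9]=[CH:7]/c1ccc(Cl)cc1>>C[SiH:8](C)[C@@H:7](c1ccc(Cl)cc1)[CH:9]=[CH2:5]`

`CC(C)(C)/[CH:7]=[CH:9]/[CH2:5][SiH:8](C)C>>CC(C)(C)[C@H:7]([SiH:8](C)C)[CH:9]=[CH2:5]`

One class holds both reactions shown: taken from left to right as drawn, either one is a 1,3-silyl shift of an allylsilane.

The single change between the two structures is the group on C7: a 4-chlorophenyl group in the 4-chlorophenyl member, a tert-butyl group in the tert-butyl member. On the left-hand side of either reaction stands an allylsilane: silicon Si8, which bears two methyl groups and one hydrogen, is bonded to the methylene carbon C5; C5 is bonded to C9, and C9 is joined to C7 by a double bond. On the right-hand side stands an isomer of it, with Si8 on C7 and a terminal vinyl group made up of C9 and C5. The right-hand side has the new bond Si8-C7, and Si8-C5 is lost. C5-C9 rises to a double bond, and C9-C7 drops to a single bond. On the left-hand side the changed group sits on an atom whose bonds change: it is bonded to C7, the end of the allyl chain opposite C5. On the right-hand side it sits on that same atom, C7, which now also carries Si8 and is a stereocentre as drawn.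

Structures are not part of the comparison: reactants and products are those optimised at B3LYP-D3(BJ)/def2-SVP for both levels; reaction energies are ranked with their signs, the more negative being the lower, and not ranked at 1.0 kcal/mol or less apart; neither the kind of energy nor the medium changes: each number is an electronic reaction energy in the gas phase; one definition serves both members: right-hand side less left-hand side, taken between the reactant and the product, each at its lowest located minimum.

The 4-chlorophenyl member has a reaction energy of 5.6 kcal/mol at B3LYP-D3(BJ)/def2-SVP, the tert-butyl member one of 4.2 kcal/mol: the tert-butyl member is lower in reaction energy by 1.4 kcal/mol.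

For the reaction energy at ωB97M-V/def2-TZVP the calculation returns 3.7 kcal/mol for the 4-chlorophenyl member and 4.0 kcal/mol for the tert-butyl member; the two differ by 0.3 kcal/mol: too close to call.

On paper, the tert-butyl member's reaction forwards and the 4-chlorophenyl member's backwards add up to an exchange, whose energy is the tert-butyl member's reaction energy less the 4-chlorophenyl member's.

Putting ωB97M-V/def2-TZVP in place of B3LYP-D3(BJ)/def2-SVP shifts the 4-chlorophenyl member's reaction energy by -1.9 kcal/mol and the tert-butyl member's by -0.2 kcal/mol; the difference between the two changes by 1.7 kcal/mol, from -1.4 kcal/mol to +0.3 kcal/mol.

For 245 pairs from 186 reactions of the class, this change of level shifts a reaction energy by 0.8 kcal/mol and the difference within a pair by 0.6 kcal/mol, median sizes; in eight pairs out of ten the difference changes by at most 1.6 kcal/mol; of 137 pairs with a lower member at B3LYP-D3(BJ)/def2-SVP, that member is still the lower at ωB97M-V/def2-TZVP in 94, the other one in none, and the call is too close in 43; this pair is part of that count.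

For a pair of the class that was not counted, carry the difference at B3LYP-D3(BJ)/def2-SVP over unchanged; eight times out of ten the difference at ωB97M-V/def2-TZVP lies within 1.6 kcal/mol of that; of the 137 ranked pairs the ranking survives in 94; for a single reaction energy the median shift is 0.8 kcal/mol, above the difference's 0.6 kcal/mol yet under two times that; whether either level is right in itself, these counts do not say.

Carried over unchanged, this pair's difference would be off by 1.7 kcal/mol, outside the 1.6 kcal/mol allowed; and a ranking is possible at B3LYP-D3(BJ)/def2-SVP (the tert-butyl member lower) but not at ωB97M-V/def2-TZVP.

How often such an estimate holds was counted on some computed cases of the class; for further cases it may hold less often.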